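`c1ccc([N+:4](=[CH2:8])[O-:6])cc1.O=C1OC[CH:2]=[CH:3]1>>O=C1OC[C@@H:2]2[CH2:8][N:4](c3ccccc3)[O:6][C@H:3]12`

`C=CC[N+:4](=[CH2:8])[O-:6].O=C1OC[CH:2]=[CH:3]1>>C=CC[N:4]1[CH2:8][C@H:2]2COC(=O)[C@H:3]2[O:6]1`

The pair shown is made of two reactions of a single class: each time, from left to right as drawn, a 1,3-dipolar cycloaddition of a nitrone to an alkene.

Both members share the alkene, a five-membered ring that holds an ester group and the double bond C2-C3. Both also share the core of the nitrone: a methylene end, C8, is double-bonded to N4, and N4, with a formal positive charge, carries O6, with a formal negative charge. In each case these two molecules make up the left-hand side, and a single molecule with two fused five-membered rings makes up the right-hand side.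

The right-hand side has two bonds that the left-hand side lacks: C8-C2 forms, and O6-C3 forms. They close a new ring of O6, N4, C8, C2 and C3, which shares C2-C3 with the ester ring. C2-C3 drops to a single bond, and C8-N4 drops to a single bond. No bond between labelled atoms is lost outright, and the formal charges on N4 and O6 are gone.

The one group that is changed sits on N4, an atom whose bonds change, on both sides of each reaction. In the phenyl member it is a phenyl ring, joined to N4 through a ring carbon. In the allyl member it is an allyl group, joined to N4 through its methylene carbon, and its own carbon-carbon double bond stands one carbon away from N4, outside the new ring.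

The same structures, those optimised at B3LYP-D3(BJ)/def2-SVP, are used at both levels; reaction energies are ranked with their signs, the more negative being the lower, and not ranked at 1.0 kcal/mol or less apart; a reaction energy is, for both members, the difference between the separate, relaxed molecules of the two sides, left-hand side subtracted from right-hand side; the four reaction energies are electronic energies, computed for the gas phase.

Taken at B3LYP-D3(BJ)/def2-SVP, the reaction energy is -31.8 kcal/mol in the phenyl member's case and -27.2 kcal/mol in the allyl member's; the two differ by 4.6 kcal/mol, with the phenyl member the lower.

At B3LYP-D3(BJ)/def2-TZVP the reaction energy of the phenyl member is -23.5 kcal/mol and that of the allyl member -20.0 kcal/mol; the two differ by 3.5 kcal/mol, with the phenyl member the lower.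

On paper, the allyl member's reaction forwards and the phenyl member's backwards add up to an exchange, whose energy is the allyl member's reaction energy less the phenyl member's.

Between B3LYP-D3(BJ)/def2-SVP and B3LYP-D3(BJ)/def2-TZVP the shifts in reaction energy are +8.3 kcal/mol for the phenyl member, +7.2 kcal/mol for the allyl member; with its sign, the difference is +4.6 kcal/mol before and +3.5 kcal/mol after the change, 1.1 kcal/mol apart.

In this class, where 542 pairs of 654 reactions are counted, a reaction energy shifts by 7.4 kcal/mol in the median, a difference by 0.6 kcal/mol (sizes only); eight in ten differences change by 1.2 kcal/mol at most; a lower member is named at B3LYP-D3(BJ)/def2-SVP in 389 pairs; at B3LYP-D3(BJ)/def2-TZVP that member stays lower in 358, gives way in none, and the call is too close in 31; this pair was itself counted for the class.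

Given a further pair from this class, the difference at B3LYP-D3(BJ)/def2-SVP is kept as the estimate at B3LYP-D3(BJ)/def2-TZVP, with 1.2 kcal/mol either way covering eight cases out of ten; in 358 of the 389 ranked pairs the lower member stays the same; for a single reaction energy the median shift is 7.4 kcal/mol: at least twice a difference's 0.6 kcal/mol; the counts compare one setting with the other and give no verdict on either level.

In this pair the difference changes by 1.1 kcal/mol, within the rule's 1.2 kcal/mol; the ranking is the same both times: the phenyl member lies lower at B3LYP-D3(BJ)/def2-SVP and at B3LYP-D3(BJ)/def2-TZVP.

How often such an estimate holds was counted on some computed cases of the class; for further cases it may hold less often.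

The reaction energies are better taken from ωB97M-V/def2-TZVP, which on the same geometries gives -33.6 kcal/mol for the phenyl member and -30.9 kcal/mol for the allyl member.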